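The cyano member, `C[C:4]1=[CH:5][CH2:7][S:8](=O)(=O)[CH2:6][CH:1]=[C:9]1C#N>>C/[C:4]([CH:5]=[CH2:7])=[C:9](\C#N)[CH:1]=[CH2:6].O=[S:8]=O`, and the 1,3-dioxolan-2-yl member, `C[C:4]1=[CH:5][CH2:7][S:8](=O)(=O)[CH2:6][CH:1]=[C:9]1C1OCCO1>>C/[C:4]([CH:5]=[CH2:7])=[C:9](\C1OCCO1)[CH:1]=[CH2:6].O=[S:8]=O`, form the pair under discussion. The two reactions drawn here belong to one class: read from left to right, each is a cheletropic loss of sulfur dioxide from a 2,7-dihydrothiepine 1,1-dioxide to a hexa-1,3,5-triene whose middle double bond is cis along the chain.

Common to the cyano member and the 1,3-dioxolan-2-yl member are the ring and the methyl group on C4. Each reactant is a seven-membered ring of six carbon atoms and one sulfur atom, and the sulfur atom carries two oxygen atoms. Going round the ring, S8 is bound to the methylene carbon C7; then come C5, C4, C9, C1 and the methylene carbon C6, which is bound to S8 in turn. In each reaction two bonds break, C7-S8 and C6-S8, and no new bond joins atoms that were apart. C7-C5 rises to a double bond; C4-C9 rises to a double bond; C1-C6 rises to a double bond. C5-C4 drops to a single bond; C9-C1 drops to a single bond. The one group that is changed stands on C9: a cyano group in the cyano member, and in the 1,3-dioxolan-2-yl member a five-membered ring with two oxygen atoms, bound to C9 through the carbon between them. C9 is bound to neither of the carbons that part from sulfur: C1 lies between C9 and C6, while C4 and C5 lie between C9 and C7. The products are sulfur dioxide, made up of S8 and its two oxygen atoms, and an open chain running C7, C5, C4, C9, C1, C6, with the methyl group on C4 and the varied group on C9.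

One set of geometries, from B3LYP-D3(BJ)/def2-SVP, serves both levels; all barriers here are electronic energies in the gas phase; a barrier means, for both members, the height above the reactant at its lowest located minimum; gaps of 1.0 kcal/mol or less are left uncalled. The cyano member's barrier stands at 21.3 kcal/mol and the 1,3-dioxolan-2-yl member's at 23.9 kcal/mol at B3LYP-D3(BJ)/def2-SVP; the cyano member's is the lower by 2.6 kcal/mol. At B3LYP-D3(BJ)/def2-TZVP, the cyano member has a barrier of 26.1 kcal/mol and the 1,3-dioxolan-2-yl member one of 28.8 kcal/mol: the two lie 2.7 kcal/mol apart, and the cyano member has the lower barrier. Going from B3LYP-D3(BJ)/def2-SVP to B3LYP-D3(BJ)/def2-TZVP, the barrier of the cyano member moves by +4.8 kcal/mol, that of the 1,3-dioxolan-2-yl member by +4.9 kcal/mol; with its sign, as the 1,3-dioxolan-2-yl member's barrier less the cyano member's, the gap reads +2.6 kcal/mol and then +2.7 kcal/mol: a move of 0.1 kcal/mol. Across 128 counted pairs of 92 reactions in this class, 4.9 kcal/mol is the median size of a barrier's move and 0.2 kcal/mol that of a gap's; eight of ten gaps move by 0.6 kcal/mol or less; 67 of the pairs have a gap that is called at B3LYP-D3(BJ)/def2-SVP: at B3LYP-D3(BJ)/def2-TZVP the order is kept in 60 of these, turned round in none and too close to call in 7; this pair is among those counted. As for a further pair of this class, the gap at B3LYP-D3(BJ)/def2-TZVP is estimated as the gap at B3LYP-D3(BJ)/def2-SVP, plus or minus 0.6 kcal/mol in eight cases of ten; the barriers themselves move at least twice as far: 4.9 kcal/mol in the median against 0.2 kcal/mol; these numbers are on the change of level alone, not on how true either level is. Here the gap moves by 0.1 kcal/mol, which is within the allowance of 0.6 kcal/mol; the order of the two holds, with the cyano member the lower at B3LYP-D3(BJ)/def2-SVP as at B3LYP-D3(BJ)/def2-TZVP.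

How often such an estimate holds was counted on some computed cases of the class; for further cases it may hold less often.

On the same geometries the more reliable ωB97M-V/def2-TZVP gives barriers of 37.7 kcal/mol for the cyano member and 41.1 kcal/mol for the 1,3-dioxolan-2-yl member.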